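Let us start at the board with nothing but the drawing in front of us: `CCC/C(C)=[C:8]1\[CH2:4][C:7](=O)[O:5]1>>CCCC(C)=[C:8]=[CH2:4].O=[C:7]=[O:5]`. The step drawn here, read from left to right, is a loss of carbon dioxide from a 4-alkylidene beta-lactone to an allene. The forecaster thought at once that the small ring would come apart in a single transition state.

We can check the drawing as we go. The reactant holds a four-membered ring. Around that ring we meet C4, the methylene carbon, then C7, the carbonyl carbon, then O5, the ring oxygen, and then C8, which carries the exocyclic double bond to the carbon with the methyl and propyl groups. Two bonds break, C4-C7 and O5-C8. C7 leaves with O5 and the carbonyl oxygen as carbon dioxide, while C4 and C8 stay with the substituted carbon as the allene. C4-C8 rises to a double bond, and C7-O5 rises to a double bond.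

Now we follow the forecaster's reasoning along those two bonds. The forecaster judged the carbon-oxygen bond to be the weaker of the two, probably wrongly, since such a vinylic bond is normally the stronger, and expected it to stretch farther. It reasoned that this polarized bond would move ahead of the carbon-carbon bond. The forecaster expected C4-C7 to trail because C4 would have to rehybridize from tetrahedral toward what it mistook for a linear end of the allene, an end that is in fact trigonal planar. The forecaster argued that this change would stay costly until the carbon-oxygen bond was largely gone. The forecaster thought the exocyclic double bond would make the step easier, since part of the allene pi system would already be in place. The forecaster reasoned that forming very stable carbon dioxide would pull the barrier down and would keep the transition state from being late. The forecaster concluded that the transition state would be central, with the carbon-oxygen distance the greater of the two. It guessed a value for the barrier and for each of the two distances.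

With that written in the corner of the board, we go to the calculation. We begin with one convention: unless something else is named, an energy here is an electronic energy at ωB97M-V/def2-TZVP on geometries from B3LYP-D3(BJ)/def2-SVP in the gas phase, and a barrier is counted from the reactant at its lowest located minimum.

How high is the climb? The calculation gives a barrier in electronic energy above the reactant at its lowest located minimum at ωB97M-V/def2-TZVP//B3LYP-D3(BJ)/def2-SVP in the gas phase that comes to 48.6 kcal/mol. The blind forecast of 33.0 kcal/mol for the barrier in electronic energy above the reactant at its lowest located minimum at ωB97M-V/def2-TZVP//B3LYP-D3(BJ)/def2-SVP in the gas phase lies 15.6 kcal/mol under the calculated value.

Next we take the breaking bonds one at a time, beginning with the carbon-carbon bond. In the optimised structures we find a C4-C7 distance of 1.53 Å at the reactant end of the path, and then a C4-C7 distance of 1.78 Å at the transition state. The forecast of 1.90 Å for C4-C7 is 0.12 Å longer than the calculated value and counts as a hit.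

We move across the ring to the carbon-oxygen bond. Here the computed path has an O5-C8 distance of 1.42 Å at the reactant end of the path, and then an O5-C8 distance of 2.17 Å at the transition state. The forecast of 2.15 Å for O5-C8 is 0.02 Å shorter than the calculated value and counts as a hit.

Distances are one measure of how far a bond has travelled, and we want a second one. For that we need a definition: the bond orders are of Wiberg's kind, in the IAO basis and the charges are IAO charges, at B3LYP-D3(BJ)/def2-SVP. For the two breaking bonds we write down a bond order of 0.56 for C4-C7 at the transition state and a bond order of 0.18 for O5-C8. On the allene side and the carbon dioxide side we write down a bond order of 1.30 for C4-C8 and a bond order of 1.48 for C7-O5.

Let us turn those orders into progress along the path. C4-C7 has made 41% of its change in bond order, and O5-C8 has made 81% of its change in bond order. O5-C8 is further along than C4-C7 at the transition state. For the pair, the calculation offers a synchronicity of 0.67 at the transition state.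

We step back from the single point to the whole route. The path runs in one stage, and along the path O5-C8 changes before C4-C7. On average the two breaking bonds stand at 61% of their change in bond order at the transition state.

That brings us to the look of the transition state itself: the blind forecast that the transition state would be central does not hold: this is a late transition state.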